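For the step `F[C:8](=[CH2:6])[CH:3]=[O:7].CCO[CH:2]=[CH2:4]>>CCO[C@@H:2]1[CH2:6][C:8](F)=[CH:3][O:7][CH2:4]1`, how far along its path does the saddle point lie, and where does that place the step among the others of its class?

The ring of reacting atoms at the saddle point holds six atoms, C6, C8, C3, O7, C4 and C2, and its shape is exo. Four of these atoms come from `C=C(F)C=O` and two from `C=COCC`. The step drawn here, read from left to right, is a hetero-Diels-Alder reaction of a heterodiene with an alkene.

The heterodiene is `[CH2:6]=[C:8](F)[CH:3]=[O:7]`, an unsaturated aldehyde that carries fluorine. Its chain of four reacting atoms runs from the methylene end C6 through C8 and C3 to the carbonyl oxygen O7. As drawn, C6 is double-bonded to C8, C8 is single-bonded to C3, and C3 is double-bonded to O7. The fluorine sits on C8, and the aldehyde carbon C3 carries one hydrogen. The alkene is `[CH2:4]=[CH:2]OCC`, ethyl vinyl ether, with its double bond between C2 and C4. C2 carries the ethoxy oxygen and one hydrogen, and C4 is a methylene end with two hydrogens.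

Two bonds form. C6-C2 joins the methylene end of the heterodiene to the alkene carbon that bears the ethoxy group. O7-C4 joins the carbonyl oxygen to the methylene end of the alkene. Each of the three drawn double bonds changes as well: C6-C8 drops to a single bond, C3-O7 drops to a single bond, and C2-C4 drops to a single bond. C8-C3 rises to a double bond.

The product is `CCO[C@H:2]1[CH2:4][O:7][CH:3]=[C:8](F)[CH2:6]1`, a six-membered ring with O7 as its one oxygen atom. Read around the ring, the atoms stand in the order O7, C3, C8, C6, C2, C4. The fluorine remains on C8, which is now double-bonded to C3, and C3 keeps its hydrogen and is bonded to the ring oxygen. C6 is a methylene group between C8 and C2. C2 keeps the ethoxy group and is a stereocentre as drawn. C4 is a methylene group between C2 and the ring oxygen.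

Energies are electronic, at B3LYP-D3(BJ)/def2-SVP in the gas phase, counted from the complex of the two partners; how far a bond has come means the share made of its change in Wiberg bond order between the path's two ends. This step's barrier is 30.8 kcal/mol and its reaction energy -18.4 kcal/mol. At the saddle point C6-C2 measures 2.06 Å (bond order 0.47) and O7-C4 measures 2.01 Å (bond order 0.41). The 165 steps of its class, computed alike, have a median of 35% for how far the two forming bonds have come at the saddle point, and eight of ten lie between 28% and 42%; here it is 46% on the mean: this step lies over the upper end of that span. Halved at the median of their reaction energies, -29.0 kcal/mol, these steps show a median of 30% at the saddle points of the more downhill half and of 39% in the other half: in this class the bonds have come less far at the saddle points of the more downhill steps; this step is of the less downhill half. Three classes, computed alike and ordered by their median reaction energies, each with that median and, behind it, the median of how far the bonds have come at its saddle points: 258 steps of the kind a 1,3-dipolar cycloaddition of an azomethine ylide to an alkene: -43.0 kcal/mol, 27%; this step's own class, 165 steps: -29.0 kcal/mol, 35%; 382 steps of the kind an azide-tetrazole ring closure: +0.9 kcal/mol, 36%. Over the steps of this step's class the bond in C6-C2's place is the further along at the saddle point in 63 of every 100, the one in O7-C4's place in 0; in 37 the two are level or no call can be made; for this step no call can be made. At the more reliable ωB97M-V/def2-TZVP the median reaction energy for the azide-tetrazole ring closure would be about -5 kcal/mol in place of +0.9 kcal/mol, so over half of the steps counted for it are downhill, not uphill.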